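Study notes, one step. Groups at the reacting atoms: in `COC(=O)[C:5](C#N)=[N+:1]=[N-:3]` the diazo carbon C5 bears a methyl ester group and a cyano group, N1 is bonded to C5, and N3 is the end of the chain; in `FC(F)(F)[C:9]#[CH:6]` C9 bears the trifluoromethyl group and C6, the terminal alkyne carbon, bears a hydrogen. The product side is `COC(=O)[C@:5]1(C#N)[N:1]=[N:3][C:9](C(F)(F)F)=[CH:6]1`.

As drawn, from left to right, this step is a 1,3-dipolar cycloaddition of a diazo compound to an alkyne.

The left side has two separate molecules, a diazo compound and a terminal alkyne. The diazo compound is neutral overall but carries formal charges, plus on N1 and minus on N3. The alkyne carries none. The right side is one neutral molecule with a ring of five atoms, running C5, N1, N3, C9, C6, and the formal charges are gone.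

Two bonds are new. C5-C6 forms, joining the diazo carbon to the hydrogen-bearing alkyne carbon. N3-C9 forms, joining the end nitrogen to the alkyne carbon that bears the trifluoromethyl group. The drawing shows this one orientation of the alkyne on the diazo compound. No atom loses a partner outright: C5-N1 drops to a single bond, and C6-C9, drawn triple in the alkyne, is drawn double in the ring.

On the product side C5 is a saturated ring carbon with four different substituents, the ester group and the cyano group beside N1 and C6, and it is drawn with one definite configuration.

Throughout this class two molecules become one; each reaction energy is the difference between the separate, relaxed molecules of the two sides: what the product side has, less what the reactant side has; energies, geometries and harmonic frequencies alike come from B3LYP-D3(BJ)/def2-SVP, gas phase; each species counts as an ideal gas at 1 atm, 298.15 K.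

The electronic reaction energy of this step, -41.0 kcal/mol, becomes -25.3 kcal/mol in free energy: the correction amounts to +15.7 kcal/mol.

The entropy term alone comes to +13.1 kcal/mol: the product is one molecule where two moved and turned freely, and that motion is now vibration; the remaining +2.6 kcal/mol of the correction comes from zero-point energy and thermal enthalpy.

Across all classes, over 22,021 computed steps in which two molecules become one (none larger than 28 non-hydrogen atoms), the middle one of the corrections is +18.1 kcal/mol; four in five stay between +16.1 kcal/mol and +19.7 kcal/mol; for a step whose class is not counted, that gives: electronic reaction energy plus 18.1 kcal/mol, margin 2.0 kcal/mol. That count is mostly of cycloadditions, though, and a whole class of any kind can lie outside its margin, often at about 15 kcal/mol.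

In this one class 479 steps are counted: median correction +17.6 kcal/mol, four fifths of them between +15.8 kcal/mol and +19.3 kcal/mol; this step's own correction lies under that range.

The finer rule puts the reaction energy in free energy of a further step of the class at its electronic reaction energy plus 17.6 kcal/mol, margin 1.8 kcal/mol, as far as that range reaches from the median; the two margins come from how far the corrections scatter; the error of the level itself is in neither.

On this step the coarser rule gives -22.9 kcal/mol against -25.3 kcal/mol computed: 2.4 kcal/mol apart, outside the coarser rule's margin of 2.0 kcal/mol.

The class's rule yields -41.0 kcal/mol plus 17.6 kcal/mol, that is -23.4 kcal/mol, and leaves 1.9 kcal/mol to the computed -25.3 kcal/mol: outside the class's margin of 1.8 kcal/mol; on this step the class's rule is the closer of the two.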